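If one saddle point can be quoted as several numbers, which of them is the barrier?

Let us take one step and start from its structures. Here it is as drawn: `[CH:3]#[N+:1][O-:7].C[CH:4]=[O:2]>>C[C@@H:4]1[O:7][N:1]=[CH:3][O:2]1`. On the left stands `[CH:3]#[N+:1][O-:7]`. Its C3 carries one hydrogen and a triple bond to N1, which has the positive formal charge; N1 also holds O7, which has the negative one. Beside it stands `C[CH:4]=[O:2]`. Its C4 carries a methyl group and a hydrogen, and a double bond joins it to O2. On the right, C3-O2 and O7-C4 are new bonds. O2-C4 drops to a single bond, and C3-N1 drops to a double bond. The product holds a ring of five atoms, with C4, O7, N1, C3 and O2 in it, and the methyl group stays on C4.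

As drawn, from left to right, this step is a 1,3-dipolar cycloaddition of a nitrile oxide to a carbonyl group.

A barrier is a difference between two energies, that of the saddle point and that of a starting point. In this step the reacting atoms at the saddle point form a ring of five atoms. Several questions stand open. How high is the saddle point, and above what? In which kind of energy, at which level, in which medium? When the level changes on the same geometries, how far does the number move? And when the surroundings change?

Let us fix one convention before any number. Here the level is ωB97M-V/def2-TZVP//B3LYP-D3(BJ)/def2-SVP in the gas phase, energies are told in electronic energy and a barrier is measured from the separated molecules, save where something else is named. For this step the calculation finds a 14.9 kcal/mol barrier at ωB97M-V/def2-TZVP//B3LYP-D3(BJ)/def2-SVP in the gas phase, in electronic energy, above the separated molecules.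

Now hold the geometries still and change the level alone. On the geometries optimised at B3LYP-D3(BJ)/def2-SVP, the saddle point's and those of the minima on both sides, the barrier in electronic energy above the separated molecules in the gas phase comes to 13.1 kcal/mol at B3LYP-D3(BJ)/def2-SVP, 17.5 kcal/mol at M06-2X/def2-TZVP, 13.3 kcal/mol at PBE0-D3(BJ)/def2-SVP, 17.0 kcal/mol at ωB97X-D/6-311+G(d,p) and 14.9 kcal/mol at ωB97M-V/def2-TZVP. Each of these can be set against the level that produced the geometries. From B3LYP-D3(BJ)/def2-SVP to M06-2X/def2-TZVP//B3LYP-D3(BJ)/def2-SVP the barrier, counted from the separated molecules, rises by 4.4 kcal/mol; both barriers are in electronic energy in the gas phase. Next, from B3LYP-D3(BJ)/def2-SVP to PBE0-D3(BJ)/def2-SVP//B3LYP-D3(BJ)/def2-SVP the barrier, counted from the separated molecules, moves by 0.2 kcal/mol: the two values count as about the same; both barriers are in electronic energy in the gas phase. Then, from B3LYP-D3(BJ)/def2-SVP to ωB97X-D/6-311+G(d,p)//B3LYP-D3(BJ)/def2-SVP the barrier, counted from the separated molecules, rises by 3.9 kcal/mol; both barriers are in electronic energy in the gas phase.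

Now the surroundings. The calculation also places the molecules in two solvents, each with two continuum models. At B3LYP-D3(BJ)/def2-SVP, in electronic energy, a conductor-like polarizable continuum model of acetonitrile in place of the gas phase raises the barrier, counted from the separated molecules, by 2.9 kcal/mol. Beside that, at B3LYP-D3(BJ)/def2-SVP, in electronic energy, the SMD (solvation model based on density) continuum model of acetonitrile in place of the gas phase raises the barrier, counted from the separated molecules, by 2.0 kcal/mol. The other solvent comes next. At B3LYP-D3(BJ)/def2-SVP, in electronic energy, a conductor-like polarizable continuum model of toluene in place of the gas phase raises the barrier, counted from the separated molecules, by 1.5 kcal/mol. Beside that, at B3LYP-D3(BJ)/def2-SVP, in electronic energy, the SMD (solvation model based on density) continuum model of toluene in place of the gas phase raises the barrier, counted from the separated molecules, by 1.3 kcal/mol.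

Where does the step lead? The path shows a reaction energy of -27.6 kcal/mol at B3LYP-D3(BJ)/def2-SVP in the gas phase, in electronic energy, between the minima at the two ends of the path. It has a reaction energy of -35.2 kcal/mol at ωB97M-V/def2-TZVP//B3LYP-D3(BJ)/def2-SVP in the gas phase, in electronic energy, between the minima at the two ends of the path.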